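Both paths start from the same two molecules, the azide `N#CC[N:5]=[N+:1]=[N-:2]` and the alkene `C1C[CH:7]=[C:9](C2OCCO2)C1`. The azide holds a chain of three nitrogen atoms, N5, N1 and N2. N5 bears a methylene group, and that methylene carries the cyano group. The alkene is a five-membered carbon ring with a single double bond. That bond joins C7, which bears a hydrogen, to C9, which bears the dioxolane group.

The paths also share their overall change. The two terminal nitrogen atoms of the chain, N5 and N2, each bond to one alkene carbon. C9-C7 drops to a single bond, and N5-N1 drops to a single bond as well. Each product holds a new five-membered ring of three nitrogen atoms and two carbon atoms, and this ring shares C7 and C9 with the carbon ring. At the transition state of each path, the reacting atoms form a ring of five atoms.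

The fork lies in which nitrogen goes to which carbon. Path 2 is drawn as `N#CC[N:5]=[N+:1]=[N-:2].C1C[CH:7]=[C:9](C2OCCO2)C1>>N#CC[N:5]1[N:1]=[N:2][C@H:7]2CCC[C@@:9]12C1OCCO1`. Here N5-C9 forms and N2-C7 forms, giving `N#CCN1N=N[C@H]2CCC[C@]21C1OCCO1`, in which the carbon with the dioxolane group is bonded to the nitrogen with the cyano-bearing methylene group. Path 1 is drawn as `N#CC[N:5]=[N+:1]=[N-:2].C1C[CH:7]=[C:9](C2OCCO2)C1>>N#CC[N:5]1[N:1]=[N:2][C@:9]2(C3OCCO3)CCC[C@H:7]12`. Here N5-C7 forms and N2-C9 forms, giving `N#CC[N:5]1[N:1]=[N:2][C@:9]2(C3OCCO3)CCC[C@H:7]12`, in which the carbon with the dioxolane group is bonded to N2 and the carbon with the hydrogen is bonded to N5.

Three questions are open. How far has each new bond come at each transition state? How high is each barrier? And what sets the two transition states apart? The discussion stays with these two computed paths and the structures along them.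

The new bonds come up for inspection here, and for these, bond orders are Wiberg bond orders in the IAO basis and charges are IAO charges, at B3LYP-D3(BJ)/def2-SVP. On path 2, N5-C9 has covered 28% of the way to its product bond order at the transition state of path 2, and N2-C7 has covered 36% of the way to its product bond order. On path 1, N5-C7 has covered 29% of the way to its product bond order at the transition state of path 1, and N2-C9 has covered 33% of the way to its product bond order.

Energies are the next matter, and one convention covers them: unless the sentence names something else, read every energy as electronic energy at ωB97M-V/def2-TZVP on geometries from B3LYP-D3(BJ)/def2-SVP in the gas phase and every barrier as measured from the separated molecules. In the calculation, going from path 1 to path 2 lowers the barrier in electronic energy above the separated molecules at ωB97M-V/def2-TZVP//B3LYP-D3(BJ)/def2-SVP in the gas phase by 2.7 kcal/mol, from 15.7 kcal/mol to 13.0 kcal/mol. Path 2 is favoured over path 1, of the paths computed.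

Where along each path does the saddle point lie? The transition state is early in both paths. What of the two nitrogen atoms that take up the new bonds? The two paths are about the same in the charge on N5 and the charge on N2, all at the transition state.

The atoms to compare next are the two alkene carbons. On path 2, C7 is the carbon that takes N2 and C9 the one that takes N5, and on path 1 the partners are exchanged. The saddle point of path 2 carries a charge of -0.13 e on C7 at the transition state of path 2 and a charge of 0.05 e on C9. The saddle point of path 1 carries a charge of -0.09 e on C7 at the transition state of path 1 and a charge of -0.02 e on C9.

What of the two products, set against the separate starting molecules? The reaction energy in electronic energy between the separate, relaxed molecules of the two sides at ωB97M-V/def2-TZVP//B3LYP-D3(BJ)/def2-SVP in the gas phase on path 1, -39.6 kcal/mol, and that on path 2, -40.5 kcal/mol, are about the same. Beside the gap given above stands a second comparison of the two barriers: the barrier in electronic energy above the separated molecules at B3LYP-D3(BJ)/def2-SVP in the gas phase on path 2, 5.5 kcal/mol, is lower than that on path 1, 8.7 kcal/mol.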